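Let us start with the bonds. On the board we have `O=C1N2C[C@@H]2[CH2:8][NH:6]1`, and in this step C8-H8a breaks, C8-H8b breaks, and H8a-H8b forms. Both hydrogens sit on the same carbon, C8, the methylene carbon between N6 and the ring-fusion carbon that carries the small nitrogen ring. They leave as `[H][H]`, and what remains is `[O-]C1=[N+]2C[C@@H]2[C-:8]=[NH+:6]1`, drawn with a negative formal charge on C8 and a positive one on N6. In the drawing N6-C8 rises to a double bond, as does the bond from the carbonyl carbon to the nitrogen of the small ring, while the carbonyl C=O drops to a single bond.

At the saddle point the reacting atoms, C8, H8a and H8b, form a ring of three atoms. Nothing outside that triangle is made or broken in the drawn structures.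

Now we need a convention before we write any energy on the board: barriers are counted from the minimum at the reactant end of the path; unless something else is named they are given in electronic energy, in the gas phase, at B3LYP-D3(BJ)/def2-SVP. The saddle point and the minima on both sides were optimised there, and every other level is a single point on those geometries.

How high is the climb for pulling two hydrogens off one carbon? The calculation gives a barrier of 83.2 kcal/mol in electronic energy above the minimum at the reactant end of the path at B3LYP-D3(BJ)/def2-SVP in the gas phase. And where does the path end? It ends with a reaction energy of 68.3 kcal/mol in electronic energy between the minima at the two ends of the path at B3LYP-D3(BJ)/def2-SVP in the gas phase.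

What happens to these numbers when we keep the functional and take the dispersion term away? For the climb the calculation then gives a barrier of 83.9 kcal/mol in electronic energy above the minimum at the reactant end of the path at B3LYP/def2-SVP//B3LYP-D3(BJ)/def2-SVP in the gas phase. Put as a shift, at B3LYP-D3(BJ)/def2-SVP, in electronic energy, the D3(BJ) dispersion term moves the barrier, counted from the minimum at the reactant end of the path, by 0.7 kcal/mol, which counts as about the same. Between the two ends of the path we get a reaction energy of 67.8 kcal/mol in electronic energy between the minima at the two ends of the path at B3LYP/def2-SVP//B3LYP-D3(BJ)/def2-SVP in the gas phase.

Next we change both the functional and the basis set. How high is the same saddle point now? The calculation gives a barrier of 90.4 kcal/mol in electronic energy above the minimum at the reactant end of the path at M06-2X/def2-TZVP//B3LYP-D3(BJ)/def2-SVP in the gas phase. For the two ends of the path it gives a reaction energy of 67.5 kcal/mol in electronic energy between the minima at the two ends of the path at M06-2X/def2-TZVP//B3LYP-D3(BJ)/def2-SVP in the gas phase. As for the barrier against the geometry's own level, going from B3LYP-D3(BJ)/def2-SVP to M06-2X/def2-TZVP//B3LYP-D3(BJ)/def2-SVP, in electronic energy in the gas phase, raises the barrier, counted from the minimum at the reactant end of the path, by 7.1 kcal/mol.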